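What must happen in `CC(C)(C)[c:6]1o[cH:1][c:9](N)[cH:4]1>>CC(C)(C)[C:6]12O[CH:1]1[C:9](N)=[CH:4]2`, with C6-C1 to be made and C6-C4, C9-C4 and C9-C1 to change their order? The steps classed with this one are steps that start from one molecule, taken from a public data set and computed anew; they share one pattern of bonds with it: a carbon-carbon bond forms, an aromatic carbon-carbon bond becomes a double bond, two aromatic carbon-carbon bonds become single bonds and two aromatic carbon-oxygen bonds become single bonds. The sorting looks at the changing bonds and at which of them share an atom, at nothing beyond in the molecule; the members hold up to 10 non-hydrogen atoms.

The reactant is a single furan, a five-membered aromatic ring of one oxygen and four carbons, which runs from C6 through the oxygen to C1, on to C9 and C4, and back to C6. C6 carries a tert-butyl group, C1 a hydrogen, C9 an amino group and C4 a hydrogen. C6 and C1 are the two carbons bound to the oxygen, and in the furan they share no bond with each other. The one bond to be made joins C6 to C1, and as drawn no bond has to be broken. C6-C4 drops to a single bond, C9-C1 drops to a single bond, and C9-C4 rises to a double bond. The product, `CC(C)(C)[C:6]12[CH:4]=[C:9](N)[CH:1]1O2`, is a bicycle whose two new rings share C6-C1: a three-membered ring of C6, C1 and the oxygen, and a four-membered carbon ring of C6, C1, C9 and C4 that holds the new double bond. C6 and C1 each now carry three ring bonds, and the amino group stands on a carbon of that double bond.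

B3LYP-D3(BJ)/def2-SVP, gas phase, for energies, geometries and harmonic frequencies alike; in this class one molecule passes through the saddle point, and both barriers count from the minimum at the reactant end of the path. No vibration is ever at rest; what all of them keep at absolute zero is the zero-point energy, and its change enters the barrier. A correction of -3.1 kcal/mol leads from this step's barrier of 92.2 kcal/mol in electronic energy to 89.1 kcal/mol with zero-point energy. Counted over 57 of the class's steps, the correction has a median of -2.8 kcal/mol; the middle four fifths reach from -3.2 kcal/mol to -2.1 kcal/mol; the step told here lies inside that range. An estimate for a further step of the class: its electronic barrier with 2.8 kcal/mol taken off, give or take 0.7 kcal/mol; at least four counted steps in five bear that out. Tried on this step: 92.2 kcal/mol with 2.8 kcal/mol taken off comes to 89.4 kcal/mol; the calculation gives 89.1 kcal/mol: 0.3 kcal/mol off, inside the margin.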